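In `FC(F)(F)[C:5]#[N+:9][S-:2].CN(C)[C:7]#[N:1]>>CN(C)[c:7]1[s:2][n:9][c:5](C(F)(F)F)[n:1]1`, which of the two new bonds does the work at the transition state? The step drawn here, read from left to right, is a 1,3-dipolar cycloaddition of a nitrile sulfide to a nitrile. Partner A is `FC(F)(F)[C:5]#[N+:9][S-:2]`, which bears S2, C5 and N9, and partner B is `CN(C)[C:7]#[N:1]`, which bears N1 and C7.

Reading the drawing: S2, N9 and C5 form a three-atom chain with N9 in the middle, and C5 carries the trifluoromethyl group. C7 carries the dimethylamino group, and N1 is the bare nitrile nitrogen. Two bonds form, C5-N1 and S2-C7. The drawn product holds a five-membered ring. No bond comes apart. C5-N9 and N1-C7 are drawn triple on the left and stand in the ring on the right. Open questions for my notes: do the two new bonds grow in step? How much of the two triple bonds is left at the saddle point? Which partner gives electrons, and what does bending each partner cost? How high is the climb, and where does the step end?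

Distances come first. The saddle point has C5-N1 at 1.91 Å and S2-C7 at 3.18 Å at the transition state. The finished ring has a C5-N1 distance of 1.36 Å at the product end of the path and an S2-C7 distance of 1.77 Å.

Bond orders next, and a note for the bookkeeping: the bond orders are of Wiberg's kind, in the IAO basis and the charges are IAO charges, at B3LYP-D3(BJ)/def2-SVP. The bond order of C5-N1 at the transition state, 0.38, is larger than that of S2-C7, 0.11. Counted as progress, C5-N1 has made 29% of its change in bond order at the transition state, and S2-C7 has made 9% of its change in bond order. Along the path S2-C7 lags behind C5-N1. And the two triple bonds? The optimised saddle point has a C5-N9 bond order of 2.16 at the transition state and an N1-C7 bond order of 2.49. Where between the two ends of the path does this lie? This is an early transition state, and the path runs in one stage.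

Which partner gives electrons? Partner B has given up 0.21 e of charge at the transition state, and partner A has taken up 0.21 e of charge at the transition state. At the sulfur end I note -0.07 e on S2 at the reactant end of the path and -0.15 e on S2 at the transition state. At the nitrile nitrogen I note -0.34 e on N1 at the reactant end of the path and -0.26 e on N1 at the transition state. On the orbital side, the gap from the HOMO of partner B to the LUMO of partner A at B3LYP-D3(BJ)/def2-SVP, 5.0 eV, is smaller than the gap from the HOMO of partner A to the LUMO of partner B at B3LYP-D3(BJ)/def2-SVP, 7.9 eV.

Now energies, with the convention written down once: unless something else is named, an energy here is an electronic energy with zero-point energy at ωB97M-V/def2-TZVP on geometries from B3LYP-D3(BJ)/def2-SVP in the gas phase, and a barrier is counted from the separated molecules. What does it cost to bend each partner into shape? The electronic distortion energy of partner A at B3LYP-D3(BJ)/def2-SVP in the gas phase, 12.7 kcal/mol, is larger than that of partner B, 1.4 kcal/mol. Set against that cost is an electronic interaction energy of -16.8 kcal/mol between the two distorted partners at the transition state at B3LYP-D3(BJ)/def2-SVP in the gas phase.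

How high is the climb? The calculation gives a 1.7 kcal/mol barrier in electronic energy with zero-point energy above the separated molecules at ωB97M-V/def2-TZVP//B3LYP-D3(BJ)/def2-SVP in the gas phase. The second figure for the climb is a 9.2 kcal/mol barrier in electronic energy with zero-point energy above the complex of the two partners at ωB97M-V/def2-TZVP//B3LYP-D3(BJ)/def2-SVP in the gas phase. And where does the step end? The ring closes out with a reaction energy in electronic energy with zero-point energy between the separate, relaxed molecules of the two sides at ωB97M-V/def2-TZVP//B3LYP-D3(BJ)/def2-SVP in the gas phase that comes to -72.7 kcal/mol.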